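In `C[C:3](C)=[S+:8][O-:9].FC(F)[C:4]#[CH:5]>>C[C:3]1(C)[S:8][O:9][C:4](C(F)F)=[CH:5]1` two bonds have to be made, C3-C5 and O9-C4. As drawn, from left to right, this step is a 1,3-dipolar cycloaddition of a sulfine (a thiocarbonyl oxide) to an alkyne. The sulfine `C[C:3](C)=[S+:8][O-:9]` is a three-atom chain of C3, S8 and O9. C3 carries two methyl groups and is doubly bonded to S8; S8 bears a formal positive charge and is singly bonded to O9, which bears a formal negative charge. The alkyne `[CH:5]#[C:4]C(F)F` is terminal: C5 carries a hydrogen, C4 carries a difluoromethyl group, and a triple bond joins the two carbons. The product `C[C:3]1(C)[CH:5]=[C:4](C(F)F)[O:9][S:8]1` is a neutral five-membered ring in which O9 links S8 to C4, and C5 links C4 to C3. No bond is drawn as breaking: C3-S8 drops to a single bond, and C5-C4 drops to a double bond. C3 is now a saturated ring carbon between S8 and C5. Neither S8 nor O9 bears a formal charge in the ring, where S8 has two single bonds, one to C3 and one to O9. A reaction energy is the difference between the separate, relaxed molecules of the two sides; one set of geometries, optimised at B3LYP-D3(BJ)/def2-SVP, serves both levels; all energies are electronic energies in the gas phase. From B3LYP-D3(BJ)/def2-SVP to ωB97M-V/def2-TZVP this step's reaction energy goes from -63.0 kcal/mol to -51.5 kcal/mol, a shift of +11.5 kcal/mol. In this class, with 679 steps counted, the same change of level shifts the reaction energy by +11.6 kcal/mol in the median, by +9.0 kcal/mol to +13.7 kcal/mol in eight of ten; this step is among those counted and lies inside that span. For a further step of this class, its reaction energy at B3LYP-D3(BJ)/def2-SVP plus 11.6 kcal/mol stands for the one at ωB97M-V/def2-TZVP; 2.6 kcal/mol is the margin (how far that span reaches from its median); that margin is on the change of level alone. Worked on this step, -63.0 kcal/mol plus 11.6 kcal/mol makes -51.4 kcal/mol; the value computed at ωB97M-V/def2-TZVP is -51.5 kcal/mol, a gap of 0.1 kcal/mol, inside the margin.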